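`O[CH:2](O)CC([CH:5]=[O:7])[NH2:8]`

The bonds that form or break lie in a ring of five atoms at the transition state. It runs through C2, the aldehyde carbon C5, the carbon that bears the amino group, N8 and H2. The methylene carbon links C2 to the same amine-bearing carbon and stands one atom outside this ring. The reactant is `O[CH:2](O)CC([CH:5]=[O:7])[NH2:8]`. In it C2 carries two hydroxyl groups and the hydrogen H2, N8 is a neutral amino nitrogen, and C5 is joined to O7 by a double bond. The product is `O[C:2]1(O)C[C@@H]([NH3+:8])[C@@H:5]1[O-:7]`. Here the former H2 sits on N8, which now bears a positive formal charge, O7 bears a negative formal charge, and C2 and C5 are neighbours in a four-membered carbon ring.

Reading one structure against the other gives the list of changes. C2-H2 breaks. N8-H2 forms. C2-C5 forms and thereby closes the four-membered ring. The carbon-oxygen bond C5-O7 drops to a single bond. Three questions are open. Does the hydrogen leave C2 while it arrives at N8, or is there a gap between the two events? Where on the path does the transition state lie? How high is the barrier?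

Two conventions are needed to follow the path. For the bonds, bond orders are Wiberg bond orders in the IAO basis. For the energies, the level is B3LYP-D3(BJ)/def2-SVP in the gas phase and the energies are given in electronic energy, unless something else is named; a barrier is counted from the minimum at the reactant end of the path.

The place to look at the reactant end is the hydrogen H2 with its distances to C2 and to N8, and beside it the gap between the two carbons that are to be joined. The calculation gives the following for the molecule there: at 2% of the stretch of the path in which the bonds change the electronic energy at B3LYP-D3(BJ)/def2-SVP in the gas phase is 23.7 kcal/mol above the minimum at the reactant end of the path, with N8-H2 at 2.10 Å (bond order 0.01), C2-C5 at 2.38 Å (0.05), C2-H2 at 1.13 Å (0.82).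

The next thing to look at is the position of the saddle point. According to the calculation, the transition state lies at 40% of the stretch of the path in which the bonds change. The same three distances are then worth reading at a point beyond it, where the interest lies in which atom holds H2 and in how close C2 and C5 have come. In the calculation, at 51% of the stretch of the path in which the bonds change the electronic energy at B3LYP-D3(BJ)/def2-SVP in the gas phase is 70.0 kcal/mol above the minimum at the reactant end of the path, with N8-H2 at 1.09 Å (bond order 0.72), C2-C5 at 2.18 Å (0.44), C2-H2 at 1.92 Å (0.11).

The question on the transfer of the hydrogen concerns the two bonds to H2. The calculation finds that along the path C2-H2 and N8-H2 change together.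

What remains is the height of the climb. The path itself gives a 70.9 kcal/mol barrier in electronic energy above the minimum at the reactant end of the path at B3LYP-D3(BJ)/def2-SVP in the gas phase. A single-point energy on the same geometries gives a 73.8 kcal/mol barrier in electronic energy above the minimum at the reactant end of the path at ωB97M-V/def2-TZVP//B3LYP-D3(BJ)/def2-SVP in the gas phase.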